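What has to be known before the two paths can be told apart? Start with what they share. Both begin from one molecule, `CN(C)C(=O)[CH2:2][C:9](C)([CH3:8])[N+:10](=[O:6])[O-:4]`. Its central carbon, C9, carries the nitro group through C9-N10, two methyl groups, and a methylene carbon, C2, that joins it to the dimethylamide group. Both paths break C9-N10, both hand a hydrogen to the nitro oxygen O4, and both release the same small molecule, `O=NO`. On each path one bond forms and two break.

The fork lies in where that hydrogen comes from. The methyl hydrogen path is drawn as `CN(C)C(=O)C[C:9](C)([CH3:8])[N+:10](=[O:6])[O-:4]>>CN(C)C(=O)C[C:9](C)=[CH2:8].[N:10](=[O:6])[OH:4]`. There H8-C8 breaks, H8-O4 forms, and C8-C9 rises to a double bond, giving `C=C(C)CC(=O)N(C)C`. The methylene hydrogen path is drawn as `CN(C)C(=O)[CH2:2][C:9](C)(C)[N+:10](=[O:6])[O-:4]>>CN(C)C(=O)[CH:2]=[C:9](C)C.[N:10](=[O:6])[OH:4]`. Here H2-C2 breaks, H2-O4 forms, and C2-C9 rises to a double bond, giving `CC(C)=CC(=O)N(C)C`, with the new double bond attached to the carbonyl carbon.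

A drawing names the bonds and stops there. Three things remain open. How far has each bond moved at the transition state? How high is each barrier above the shared reactant? And which features of the two transition states differ?

Distances come first, and progress needs a yardstick: by bond order is meant the Wiberg bond order in the IAO basis, at B3LYP-D3(BJ)/def2-SVP. Take the methyl hydrogen path. Its optimised transition state has H8-O4 at 1.30 Å and H8-C8 at 1.33 Å and C9-N10 at 2.36 Å at the transition state of the methyl hydrogen path. How far have these bonds come? On average the three forming and breaking bonds stand at 62% of their change in bond order.

Now the same questions for the rival. In this transition state the amide carbonyl group is s-cis to the forming C2-C9 double bond. The optimised structure has H2-O4 at 1.25 Å and H2-C2 at 1.38 Å and C9-N10 at 2.22 Å at the transition state of the methylene hydrogen path. And the progress? On average the three forming and breaking bonds stand at 62% of their change in bond order.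

Geometry alone gives no energy, and an energy means little until its convention is stated. The setting, unless another is named: electronic energy, ωB97M-V/def2-TZVP//B3LYP-D3(BJ)/def2-SVP, the gas phase, with a barrier measured from the reactant at its lowest located minimum. Both paths count from that one reactant, so their barriers can be set directly side by side. How do they compare? Going from the methyl hydrogen path to the methylene hydrogen path lowers the barrier in electronic energy above the reactant at its lowest located minimum at ωB97M-V/def2-TZVP//B3LYP-D3(BJ)/def2-SVP in the gas phase by 1.7 kcal/mol, from 45.3 kcal/mol to 43.6 kcal/mol. In the calculation, the methylene hydrogen path is favoured over the methyl hydrogen path, of the paths computed.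

A careful reader will ask for a second look at the pair. The barrier in electronic energy above the reactant at its lowest located minimum at B3LYP-D3(BJ)/def2-SVP in the gas phase on the methylene hydrogen path, 40.4 kcal/mol, is lower than that on the methyl hydrogen path, 41.9 kcal/mol. And how do the two product sides compare? The reaction energy in electronic energy between the separate, relaxed molecules of the two sides at ωB97M-V/def2-TZVP//B3LYP-D3(BJ)/def2-SVP in the gas phase on the methyl hydrogen path, 22.9 kcal/mol, is higher than that on the methylene hydrogen path, 21.4 kcal/mol.

What, then, separates the two transition states? One test is where each stands along its path: the transition state is late in both paths. Another is whether the three bonds keep pace with one another. For that, the synchronicity at the transition state of the methyl hydrogen path, 0.85, is smaller than that at the transition state of the methylene hydrogen path, 0.92. Within the methyl hydrogen path, which bond stands out? At the transition state of the methyl hydrogen path, C9-N10 is further along than H8-C8, and at the transition state of the methyl hydrogen path, H8-O4 is less advanced than C9-N10.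

One bond remains to inspect on both paths, the link to the nitro group that each of them must break. C9-N10 at the transition state of the methyl hydrogen path, 2.36 Å, is longer than that bond at the transition state of the methylene hydrogen path, 2.22 Å.

Does that distance at the transition state go along with the barrier here?

In this pair the lower barrier in electronic energy above the reactant at its lowest located minimum at ωB97M-V/def2-TZVP//B3LYP-D3(BJ)/def2-SVP in the gas phase goes with the shorter C9-N10 distance at the transition state.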